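On the reacting atoms of `CS[C:2](=O)[O:6]/[CH:7]=[CH:3]\[CH:5]=[N:8]\C>>CS[C:2](=O)[N:8](C)/[CH:5]=[CH:3]\[CH:7]=[O:6]` sit a methylthio group and a doubly bonded oxygen, both at C2, and a methyl group, at N8. The step drawn here, read from left to right, is a 1,5-shift of an acyl group from oxygen to nitrogen. The reactant `C/[N:8]=[CH:5]/[CH:3]=[CH:7]\[O:6][C:2](=O)SC` is an open chain of O6, C7, C3, C5 and N8, with C7 and C3 joined by a double bond, C5 and N8 by a second one, and a hydrogen on each of the three chain carbons. At its oxygen end the chain bears the acyl group through O6-C2, and that end is a thiocarbonate; at the other end N8 is an imine nitrogen. The product `CS[C:2](=O)[N:8](C)/[CH:5]=[CH:3]\[CH:7]=[O:6]` is an aldehyde at its oxygen end, with O6 as the carbonyl oxygen on C7, and a thiocarbamate at its nitrogen end, where N8 holds three carbons: C2, C5 and its methyl group. N8-C2 is the new bond on the product side, and O6-C2 is lost: C2 passes from O6 to N8 with its methylthio group and its carbonyl oxygen. In the chain, C7-O6 rises to a double bond, C3-C7 drops to a single bond, C5-C3 rises to a double bond and N8-C5 drops to a single bond. All energies are electronic energies in the gas phase; the geometries come from B3LYP-D3(BJ)/def2-SVP and stay the same at both levels; a reaction energy is the difference between the reactant and the product, each at its lowest located minimum. This step's reaction energy reads -12.3 kcal/mol at B3LYP-D3(BJ)/def2-SVP and -9.2 kcal/mol at ωB97M-V/def2-TZVP, a shift of +3.1 kcal/mol. Among the 156 steps counted for this class, the same change of level shifts the reaction energy by +2.6 kcal/mol in the median, by +0.7 kcal/mol to +3.4 kcal/mol in eight of ten; this step, one of those counted, lies inside that span. With a further step of this class in hand, its reaction energy at B3LYP-D3(BJ)/def2-SVP plus 2.6 kcal/mol stands for the one at ωB97M-V/def2-TZVP, usually to within 1.9 kcal/mol (how far that span reaches from its median); it is the shift's spread that the margin measures: how near either level comes to the true value is another matter. Worked on this step, -12.3 kcal/mol plus 2.6 kcal/mol makes -9.7 kcal/mol; the calculation at ωB97M-V/def2-TZVP has -9.2 kcal/mol; the two values lie 0.5 kcal/mol apart, inside the margin.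

How often such an estimate holds was counted on some computed cases of the class; for further cases it may hold less often.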